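On seeing `CO[B:1](OC)[CH2:3]/[CH:4]=[CH:5]/OC(F)(F)F>>CO[B:1](OC)[C@H:5](OC(F)(F)F)[CH:4]=[CH2:3]`, the eye goes straight to boron, bound to C3 on the left and to C5 on the right. The step drawn here, read from left to right, is a 1,3-borotropic shift of an allylboron compound.

What must change? B1 carries two methoxy groups and sits on the methylene end C3, while C5 carries the trifluoromethoxy group and a double bond to C4. Read from left to right, B1-C5 forms and B1-C3 breaks. In the same step C4-C5 drops to a single bond and C3-C4 rises to a double bond. The three carbons end as a vinyl group on C5.

What should such a step look like from the structures alone? The forecaster pictured boron bridging C3 and C5 at roughly equal distance. The forecaster reasoned that the oxygen lone pairs of the two methoxy groups would donate into the empty p orbital on boron. That orbital should then be less available to bind C5 in the bridged arrangement, and the barrier should stand above that of a simple dialkylboron. The forecaster judged the trifluoromethoxy group a weak oxygen donor that would help boron toward C5 only slightly. Swapping an internal, oxygen-substituted double bond for a terminal vinyl group should leave the step close to thermoneutral or mildly uphill. The transition state should then be central, with the two partial bonds similar in length and the breaking one marginally longer. The forecaster concluded with a figure for the barrier and a distance for each partial bond.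

How long are the two partial bonds in the optimised structures? Take the bond that boron gives up. The reactant end of the path has a B1-C3 distance of 1.59 Å at the reactant end of the path, and next comes a B1-C3 distance of 1.91 Å at the transition state. The forecast of 2.12 Å for B1-C3 was 0.21 Å too long.

Now the bond that boron makes. The product end of the path has a B1-C5 distance of 1.61 Å at the product end of the path, and the saddle point has a B1-C5 distance of 1.87 Å at the transition state. On this new bond, the forecast of 2.10 Å for B1-C5 was 0.23 Å too long. Set side by side, B1-C3 at the transition state, 1.91 Å, is longer than B1-C5, 1.87 Å.

Where on the way does the saddle point lie? A word on terms: bond orders are Wiberg bond orders in the IAO basis and charges are IAO charges, at B3LYP-D3(BJ)/def2-SVP. The two bonds at boron show a B1-C5 bond order of 0.49 at the transition state and a B1-C3 bond order of 0.47. Along the carbon chain stand a C3-C4 bond order of 1.33 and a C4-C5 bond order of 1.24. In terms of progress, B1-C5 has covered 54% of the way to its product bond order, and B1-C3 has covered 51% of the way to its product bond order. The calculation also has it that the two forming and breaking bonds have made 53% of their change in bond order on average, with a synchronicity of 0.97 at the transition state. As for the look of the saddle point, the blind forecast that the transition state would be central holds: the saddle point is central. Comparing the two bonds at boron, at the transition state, B1-C5 and B1-C3 are about equally far along. For the whole event, along the path the bonds change in one stage.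

What do the atoms at the heart of the change carry? The migrating boron shows a charge of 0.50 e on B1 at the reactant end of the path and a charge of 0.50 e on B1 at the transition state. The carbon it leaves shows a charge of -0.41 e on C3 at the reactant end of the path and a charge of -0.35 e on C3 at the transition state. The carbon it reaches shows a charge of 0.02 e on C5 at the reactant end of the path and a charge of -0.06 e on C5 at the transition state.

That leaves the height of the climb. Barriers are counted from the reactant at its lowest located minimum; unless something else is named they are given in electronic energy, in the gas phase, at ωB97M-V/def2-TZVP//B3LYP-D3(BJ)/def2-SVP. A continuum medium enters the picture like this: going from the gas phase to a conductor-like polarizable continuum model of acetonitrile at B3LYP-D3(BJ)/def2-SVP, in electronic energy, lowers the barrier, counted from the reactant at its lowest located minimum, by 1.1 kcal/mol. For the other extreme of the media tried, going from the gas phase to the SMD (solvation model based on density) continuum model of toluene at B3LYP-D3(BJ)/def2-SVP, in electronic energy, moves the barrier, counted from the reactant at its lowest located minimum, by 0.1 kcal/mol, which counts as about the same. Turning to the functionals and basis sets, keeping the structures of the saddle point and of the minima on both sides as B3LYP-D3(BJ)/def2-SVP gave them, the barrier in electronic energy above the reactant at its lowest located minimum in the gas phase is 44.6 kcal/mol at B3LYP-D3(BJ)/def2-SVP, 45.1 kcal/mol at B3LYP-D3(BJ)/6-31G(d), 47.3 kcal/mol at B3LYP-D3(BJ)/def2-TZVP, 44.7 kcal/mol at ωB97X-D/def2-TZVP and 43.5 kcal/mol at ωB97M-V/def2-TZVP. The blind forecast of 33.0 kcal/mol for the barrier in electronic energy above the reactant at its lowest located minimum at ωB97M-V/def2-TZVP//B3LYP-D3(BJ)/def2-SVP in the gas phase was 10.5 kcal/mol too low.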